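Notes to self on the fragmentation of `C/C(N)=C(/C)CO`, with labels `C/[C:6](=[C:2](\N)[CH3:7])[CH2:5][OH:1]`. Start with what sits where. C6 and C2 are the two alkene carbons. C6 carries an unlabelled methyl group and the hydroxymethyl arm, which is C5 with O1 and H1 on it. C2 carries the amino group and the methyl carbon C7. Counting round H1, O1, C5, C6, C2, C7 gives a ring of six reacting atoms. The products are formaldehyde `C=O`, methane `C` and the amino alkyne `CC#CN`.

The bookkeeping reads straight off the drawing. C7-H1 forms. O1-H1 breaks. C5-C6 breaks. C7-C2 breaks. C5-O1 rises to a double bond, and the alkene bond between C2 and C6 ends up drawn as a triple bond.

Now what one would guess from the structures alone. The forecaster reasoned that a plain methyl carbon could accept H1 only once its bond to C2 had loosened, so it expected the carbon-carbon cleavage at the methyl group to come ahead of the loss of hydrogen from oxygen. The forecaster thought that the release of formaldehyde should be the easy part, pushed out by the oxygen once its hydrogen had gone. It therefore expected this cleavage to trail beyond the saddle point, so that the path would run in two stages through one transition state. The forecaster judged that the transition state should already look like the products, meaning a late one. The forecaster argued that cutting off a methyl group with nothing to stabilise it should cost a great deal, and it expected a very high barrier.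

Conventions for everything below: unless something else is named, an energy here is an electronic energy at B3LYP-D3(BJ)/def2-SVP in the gas phase, and a barrier is counted from the minimum at the reactant end of the path; bond orders are Wiberg bond orders in the IAO basis and charges are IAO charges.

Walking the path from the reactant end, the thing to check at the opening point is where H1 stands between O1 and C7, and what length the methyl bond has there: at 25% of the stretch of the path in which the bonds change the electronic energy at B3LYP-D3(BJ)/def2-SVP in the gas phase is 66.5 kcal/mol above the minimum at the reactant end of the path, with C7-H1 at 1.66 Å (bond order 0.12), O1-H1 at 0.97 Å (0.73), C5-C6 at 1.54 Å (0.98), C7-C2 at 2.19 Å (0.70).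

Where does the top of the path lie? The calculation says that the transition state comes at 45% of the stretch of the path in which the bonds change. On the position of the saddle point: the blind forecast that the transition state would be late does not hold: judged by how far the bond changes have come, the transition state is central.

How high is it? The calculation gives a barrier of 90.9 kcal/mol in electronic energy above the minimum at the reactant end of the path at B3LYP-D3(BJ)/def2-SVP in the gas phase. Single points on the same geometries give a barrier of 96.6 kcal/mol in electronic energy above the minimum at the reactant end of the path at ωB97M-V/def2-TZVP//B3LYP-D3(BJ)/def2-SVP in the gas phase. On the height: the blind forecast of 78.0 kcal/mol for the barrier in electronic energy above the minimum at the reactant end of the path at B3LYP-D3(BJ)/def2-SVP in the gas phase came out 12.9 kcal/mol too low.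

Next question: do the four bonds go as a group, or does one of them hang back? The bond to watch is the one that holds formaldehyde to the alkene carbon. According to the calculation, along the path C7-C2 changes before C5-C6. For the hydrogen leaving oxygen, along the path O1-H1 changes before C5-C6. For the hydrogen arriving at the methyl carbon, along the path C5-C6 lags behind C7-H1. The places on the path for the two carbon-carbon cleavages: C7-C2 reaches half of its change at 36% of the stretch of the path in which the bonds change, and C5-C6 reaches half of its change at 71% of that stretch. On the sequence: the blind forecast that C7-C2 would change before O1-H1 along the path has the numbers leaning in its favour: the lengths at the opening point put C7-C2 ahead, though it does not lead by enough on every measure for a firm call. On the number of stages: the forecast that the path would run in two stages does not hold: along the path the bonds change in one stage.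

Finally the product end. What to look at there is the remaining contact between C5 and C6, and whether methane is a finished molecule: at 98% of the stretch of the path in which the bonds change the electronic energy at B3LYP-D3(BJ)/def2-SVP in the gas phase is 68.0 kcal/mol above the minimum at the reactant end of the path, with C7-H1 at 1.10 Å (bond order 0.93), O1-H1 at 1.95 Å (0.03), C5-C6 at 2.27 Å (0.18), C7-C2 at 3.12 Å (0.00).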